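Which bonds have to be made and broken to turn the left side into the right side of `C[CH:8](C)[C:9](C)(C)[S@@:3](C)=[O:4]>>C[C:8](C)=[C:9](C)C.C[S:3][OH:4]`? The step drawn here, read from left to right, is a sulfoxide syn elimination. H8-O4 is the new bond, while H8-C8 and C9-S3 are lost. C8-C9 rises to a double bond. The reactant is a sulfoxide with a drawn configuration at S3, which bears a methyl group and O4 besides C9. C8 carries two methyl groups and H8, and C9 carries two methyl groups and S3. Two molecules stand on the product side. One is the alkene `C[C:8](C)=[C:9](C)C`, with two methyl groups on each of C8 and C9. The other is methanesulfenic acid, `C[S:3][OH:4]`, in which S3 holds the methyl group and O4, and O4 holds the former H8. Its sulfur-oxygen bond, drawn double in the reactant, is drawn single here. The two levels differ in how the energy is computed, not in the structures: the geometries are those of B3LYP-D3(BJ)/def2-SVP; electronic energies in the gas phase are used throughout; a reaction energy is the difference between the separate, relaxed molecules of the two sides. This step's reaction energy is 0.0 kcal/mol at B3LYP/def2-SVP and 10.1 kcal/mol at B3LYP-D3(BJ)/def2-SVP: the reaction energy shifts by +10.1 kcal/mol. Within the class, over 87 counted steps, the median shift is +7.5 kcal/mol, with eight of ten between +6.2 kcal/mol and +11.4 kcal/mol; this step is among those counted and lies inside that span. With a further step of this class in hand, the class's rule gives that step's reaction energy at B3LYP-D3(BJ)/def2-SVP as the one at B3LYP/def2-SVP plus 7.5 kcal/mol; 3.9 kcal/mol is the margin, that span's farthest reach from its median; the margin is on the shift between the two levels alone, not on how accurate either level is. Applied to this step, the rule turns 0.0 kcal/mol into 7.5 kcal/mol (plus 7.5 kcal/mol), where B3LYP-D3(BJ)/def2-SVP gives 10.1 kcal/mol; the two values lie 2.6 kcal/mol apart, inside the margin.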